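`C[C@H:1]1[C:4](=O)[CH:6]=[C:2]1c1cccc(C(F)(F)F)c1`

Study notes, one molecule, one step. The reactant has a four-membered ring. The ring atoms are C1, C4, C6 and C2. C1 carries a methyl group and a hydrogen, C4 carries the carbonyl oxygen, C6 carries a hydrogen, and C2 carries an aryl ring with a trifluoromethyl group on it. The step as drawn: `C[C@H:1]1[C:4](=O)[CH:6]=[C:2]1c1cccc(C(F)(F)F)c1>>C/[CH:1]=[C:2](\c1cccc(C(F)(F)F)c1)[CH:6]=[C:4]=O`. The step drawn here, read from left to right, is an electrocyclic ring opening of a cyclobutenone to a vinylketene. Reading the two sides against each other: C4-C1 breaks. C4-C6 rises to a double bond, C2-C1 rises to a double bond, and C6-C2 drops to a single bond.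

What could be worked out from the drawing alone? The forecaster reasoned that the barrier would reflect the cost of stretching C4-C1 until the new pi system could take over. It expected the methyl group on C1 to rotate outward and lower the barrier. The aryl group on C2 was expected to conjugate with the open framework and stabilize the transition state. The forecaster judged that opening the ring would roughly pay for turning a ketone carbonyl into a ketene. It expected a small uphill reaction energy.

Now the numbers, and first the convention for them: unless something else is named, an energy here is an electronic energy at ωB97M-V/def2-TZVP on geometries from B3LYP-D3(BJ)/def2-SVP in the gas phase, and a barrier is counted from the reactant at its lowest located minimum. The calculation finds a barrier of 27.7 kcal/mol in electronic energy above the reactant at its lowest located minimum at ωB97M-V/def2-TZVP//B3LYP-D3(BJ)/def2-SVP in the gas phase. On the height of the climb, the blind forecast of 27.0 kcal/mol for the barrier in electronic energy above the reactant at its lowest located minimum at ωB97M-V/def2-TZVP//B3LYP-D3(BJ)/def2-SVP in the gas phase lies 0.7 kcal/mol under the calculated value and counts as a hit.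

That is only the first rung, since one saddle point can be quoted in several kinds of energy. Zero-point energy comes next, with a barrier of 25.9 kcal/mol in electronic energy with zero-point energy above the reactant at its lowest located minimum at ωB97M-V/def2-TZVP//B3LYP-D3(BJ)/def2-SVP in the gas phase. Enthalpy is the following rung, with a barrier of 26.0 kcal/mol in enthalpy above the reactant at its lowest located minimum at ωB97M-V/def2-TZVP//B3LYP-D3(BJ)/def2-SVP in the gas phase.

The free energy of activation is the gap in free energy between the starting minimum and the saddle point, the quantity that enters the rate of a step. Taken with harmonic modes, the saddle point stands at a barrier of 26.5 kcal/mol in free energy (harmonic, 1 atm) above the reactant at its lowest located minimum at ωB97M-V/def2-TZVP//B3LYP-D3(BJ)/def2-SVP in the gas phase. The treatment of the low modes is the next choice, and it brings a barrier of 26.2 kcal/mol in free energy (low modes after Grimme, 1 atm) above the reactant at its lowest located minimum at ωB97M-V/def2-TZVP//B3LYP-D3(BJ)/def2-SVP in the gas phase. The standard state comes last. The harmonic count stands at a barrier of 26.5 kcal/mol in free energy (harmonic, 1 M) above the reactant at its lowest located minimum at ωB97M-V/def2-TZVP//B3LYP-D3(BJ)/def2-SVP in the gas phase. The count with treated low modes stands at a barrier of 26.2 kcal/mol in free energy (low modes after Grimme, 1 M) above the reactant at its lowest located minimum at ωB97M-V/def2-TZVP//B3LYP-D3(BJ)/def2-SVP in the gas phase.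

Where does the count begin? There is one reactant and no partner here. The minimum at the end of the path is a starting point of its own, and from it the calculation has a barrier of 27.7 kcal/mol in electronic energy above the minimum at the reactant end of the path at ωB97M-V/def2-TZVP//B3LYP-D3(BJ)/def2-SVP in the gas phase.

Now, where the step leads. The path ends with a 2.4 kcal/mol reaction energy in electronic energy between the minima at the two ends of the path at ωB97M-V/def2-TZVP//B3LYP-D3(BJ)/def2-SVP in the gas phase. The same path also carries a 1.6 kcal/mol reaction energy in electronic energy between the minima at the two ends of the path at B3LYP-D3(BJ)/def2-SVP in the gas phase. The two sides show a 1.3 kcal/mol reaction energy in electronic energy between the separate, relaxed molecules of the two sides at ωB97M-V/def2-TZVP//B3LYP-D3(BJ)/def2-SVP in the gas phase. The blind forecast of 2.0 kcal/mol for the reaction energy in electronic energy between the separate, relaxed molecules of the two sides at ωB97M-V/def2-TZVP//B3LYP-D3(BJ)/def2-SVP in the gas phase lies 0.7 kcal/mol over the calculated value and counts as a hit.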